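The single change is one atom on the side chain of the imine: `C/N=C/CC(F)F` ends in a difluoromethyl group, and `C/N=C/CC(F)(F)F` ends in a trifluoromethyl group, with a fluorine where the other carries a hydrogen. Both imines meet the same nitrone, `CC[N+:2](=[CH2:7])[O-:3]`. For the difluoromethyl member the step is `CC[N+:2](=[CH2:7])[O-:3].C/[N:9]=[CH:6]/CC(F)F>>CC[N:2]1[CH2:7][N:9](C)[C@H:6](CC(F)F)[O:3]1`. Reading the labels, C7 of the nitrone bonds to N9 of the imine, O3 bonds to C6, and the product holds a ring of five atoms: N2, C7, N9, C6 and O3. C7-N2 drops to a single bond, and N9-C6 does too. At the transition state the reacting atoms form a ring of five atoms, exo in both members.

The varied group stands on none of these atoms. A methylene joins it to C6, the imine carbon that receives O3, and the group's carbon lies two bonds from C6. What does the exchange of one hydrogen for fluorine do to the barrier? Does it reach the new bond at C6, the new bond at N9, or both?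

Barriers are counted from the separated molecules; unless something else is named they are given in electronic energy, in the gas phase, at ωB97M-V/def2-TZVP//B3LYP-D3(BJ)/def2-SVP. In the calculation, going from the trifluoromethyl member to the difluoromethyl member lowers the barrier in electronic energy above the separated molecules at ωB97M-V/def2-TZVP//B3LYP-D3(BJ)/def2-SVP in the gas phase by 1.3 kcal/mol, from 15.1 kcal/mol to 13.8 kcal/mol.

Now the transition state of each member, one bond at a time. C6 carries the side chain, and the new bond there is O3-C6. In the optimised structures, O3-C6 at the transition state of the difluoromethyl member, 2.01 Å, is longer than that bond at the transition state of the trifluoromethyl member, 1.97 Å. The other new bond, C7-N9, runs to the imine nitrogen. For this bond, C7-N9 at the transition state of the difluoromethyl member, 1.97 Å, is shorter than that bond at the transition state of the trifluoromethyl member, 2.04 Å.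

How far has each bond come? Bond orders are Wiberg bond orders in the IAO basis, at B3LYP-D3(BJ)/def2-SVP. On that measure, C7-N9 and O3-C6 are about equally far along at the transition state of the difluoromethyl member, and O3-C6 and C7-N9 are about equally far along at the transition state of the trifluoromethyl member. Set side by side, the two members are about the same in the share of its change in bond order that C7-N9 has made and the share of its change in bond order that O3-C6 has made, all at the transition state. As for the place of the saddle point on the path, the transition state is central in both members.

Where does the step end? For the two products, the reaction energy in electronic energy between the separate, relaxed molecules of the two sides at ωB97M-V/def2-TZVP//B3LYP-D3(BJ)/def2-SVP in the gas phase for the difluoromethyl member, -27.6 kcal/mol, is lower than that for the trifluoromethyl member, -25.8 kcal/mol. For comparison, the barrier in electronic energy above the separated molecules at B3LYP-D3(BJ)/def2-SVP in the gas phase for the trifluoromethyl member, 11.6 kcal/mol, is higher than that for the difluoromethyl member, 9.7 kcal/mol.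

And does the C7-N9 distance at the transition state go along with the barrier here?

In this pair the lower barrier in electronic energy above the separated molecules at ωB97M-V/def2-TZVP//B3LYP-D3(BJ)/def2-SVP in the gas phase goes with the shorter C7-N9 distance at the transition state.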